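On seeing `F[C@@H:9]([CH:3]=[CH2:2])[CH2:8][C:1](c1ccccc1)=[CH2:6]>>F/[CH:9]=[CH:3]/[CH2:2][CH2:6][C:1](c1ccccc1)=[CH2:8]`, the forecaster thought first of a ring of six reacting atoms in the shape of a boat. The step drawn here, read from left to right, is a Cope rearrangement.

What changes in the drawing? The reactant chain runs through C2, C3, C9, C8, C1 and C6, and its two ends, C2 and C6, are the atoms that meet. C2-C6 forms and C9-C8 breaks. C3-C9 and C8-C1 each rise to a double bond, while C2-C3 and C1-C6 each drop to a single bond. The fluorine stands on C9. The phenyl group stands on C1, the middle atom of the unit made up of C8, C1 and C6.

How high should the climb be? The forecaster reasoned that the boat would cost extra. It argued that the two allyl halves would lie eclipsed and that their central carbons would interact unfavourably. It expected the phenyl group on C1 to stabilise the transition state. It still expected the barrier to stand above that of an ordinary chair version carrying such a group.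

How long should the two partial bonds be? The forecaster reasoned that a boat would be a loose structure with long partial bonds. It expected the phenyl group to tighten C2-C6 and to loosen C9-C8. The fluorine on C9 should weaken C9-C8 as well. The forecaster concluded that C2-C6 would be the shorter partial bond and that C9-C8 would be the longer one.

Where on the path should the saddle point lie? The forecaster inferred that one bond would be as far formed as the other was broken, so the transition state should be central, neither early nor late.

Now the calculation, and the height of the climb. Here the level is ωB97M-V/def2-TZVP//B3LYP-D3(BJ)/def2-SVP in the gas phase, energies are told in free energy (harmonic, 1 M) and a barrier is measured from the reactant at its lowest located minimum, save where something else is named. The path computed for this step runs through the boat saddle point, though the chair is lower in energy. For this step the calculation gives a barrier of 46.6 kcal/mol at ωB97M-V/def2-TZVP//B3LYP-D3(BJ)/def2-SVP in the gas phase, in free energy (harmonic, 1 M), above the reactant at its lowest located minimum. The blind forecast of 38.0 kcal/mol for the barrier in free energy (harmonic, 1 M) above the reactant at its lowest located minimum at ωB97M-V/def2-TZVP//B3LYP-D3(BJ)/def2-SVP in the gas phase turned out 8.6 kcal/mol too low. The two ends of the step are separated by a reaction energy of 1.2 kcal/mol at ωB97M-V/def2-TZVP//B3LYP-D3(BJ)/def2-SVP in the gas phase, in free energy (harmonic, 1 M), between the reactant and the product, each at its lowest located minimum.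

What of the two partial bonds? Take the forming bond: the path ends with C2-C6 measuring 1.55 Å at the product end of the path, and the optimised structure has C2-C6 measuring 2.17 Å at the transition state. The forecast of 2.00 Å for C2-C6 turned out 0.17 Å too short. The breaking bond comes next: the path starts with C9-C8 measuring 1.54 Å at the reactant end of the path, and the saddle point has C9-C8 measuring 2.14 Å at the transition state. The forecast of 2.15 Å for C9-C8 turned out 0.01 Å too long, which counts as a hit.

What moves at the saddle point? The structure carries a single imaginary frequency of 528i cm-1, and the path runs in one stage. C2-C6 makes up 52% of the stretching of the two forming and breaking bonds in the imaginary mode, and C9-C8 makes up 48% of the stretching of the two forming and breaking bonds in the imaginary mode.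

The remaining question is where on the path the saddle point lies. Charges are IAO charges and bond orders are Wiberg bond orders in the IAO basis, at B3LYP-D3(BJ)/def2-SVP. The joining ends carry -0.28 e on C2 at the reactant end of the path and -0.27 e on C2 at the transition state, and the partner end has -0.30 e on C6 at the reactant end of the path and -0.27 e on C6 at the transition state. The atoms of the breaking bond carry 0.19 e on C9 at the reactant end of the path and 0.17 e on C9 at the transition state, and its other atom has -0.25 e on C8 at the reactant end of the path and -0.28 e on C8 at the transition state. The two partial bonds stand at a bond order of 0.43 for C2-C6 and a bond order of 0.43 for C9-C8. Around the ring stand a bond order of 1.40 for C3-C9 and a bond order of 1.40 for C8-C1. Beside these come a bond order of 1.47 for C2-C3 and a bond order of 1.41 for C1-C6. C2-C6 has made 43% of its change in bond order, and C9-C8 has made 57% of its change in bond order. On average the two forming and breaking bonds stand at 50% of their change in bond order. The step has a synchronicity of 0.87 at the transition state. The blind forecast that the transition state would be central holds: the saddle point is central.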